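On seeing the two structures, the forecaster thought of a cycloaddition across the five-membered ring. To fix the names: partner A is `CC[c:9]1[cH:4][cH:3][cH:7]o1`, which bears C3, C4, C7 and C9, and partner B is `C[N:6]=[O:5]`, which bears O5 and N6. As drawn, the reaction is `CC[c:9]1o[cH:7][cH:3][cH:4]1.C[N:6]=[O:5]>>CC[C@@:9]12O[C@@H:7]([CH:3]=[CH:4]1)[O:5][N:6]2C`. Two new bonds are made. C9-N6 forms at the ring carbon that carries the ethyl group, and C7-O5 forms at the ring carbon on the other side of the ring oxygen. The ring oxygen ends up as a bridge in the bicyclic product `CC[C@@]12C=C[C@@H](ON1C)O2`. The reacting atoms close a ring of six atoms at the transition state, and the approach treated is the endo one.

The forecaster reasoned that giving up the delocalised ring would cost energy. It reasoned that the ethyl group would stand in the way of the incoming nitrogen. The forecaster judged that the nitroso group should be a willing reaction partner, and that the ethyl group should help the ring carbons along. It expected a further charge on the free energy from bringing two molecules into one. The reaction was expected to be feasible without being quick.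

On the geometry, the forecaster argued that the ethyl group should steady positive character at its carbon, so the bond to nitrogen should be the longer of the two at the saddle point. The bond to oxygen was expected to be the more developed one, since oxygen should make the tighter contact to carbon. The forecaster concluded that the cost of opening up the ring should put the transition state in the middle of the path.

Now to the optimised saddle point, which has a single imaginary frequency of 324i cm-1. The nitrogen end comes in with a C9-N6 distance of 1.68 Å at the transition state. For this contact, the forecast of 2.30 Å for C9-N6 is 0.62 Å longer than the calculated value. At the oxygen end the structure shows a C7-O5 distance of 2.04 Å. The forecast of 2.05 Å for C7-O5 is 0.01 Å longer than the calculated value and counts as a hit. The guess that the bond to nitrogen would be the longer of the two does not hold.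

Distances alone say only so much about how much bonding there is. A word on definitions: the charges are IAO charges and the bond orders are of Wiberg's kind, in the IAO basis, at B3LYP-D3(BJ)/def2-SVP. By that count, C9-N6 has covered 75% of the way to its product bond order at the transition state, while C7-O5 has covered 40% of the way to its product bond order. The guess that the bond to oxygen would be the more developed one does not hold. Over both, the two forming bonds have made 57% of their change in bond order on average. As to where on the path the saddle point lies, the blind forecast that the transition state would be central holds: this is a central transition state.

What remains is the height of the climb, which a chemist planning this reaction wants to know above all. The convention is this: what follows is free energy (low modes after Grimme, 1 atm) at ωB97M-V/def2-TZVP on geometries from B3LYP-D3(BJ)/def2-SVP in the gas phase wherever nothing else is named, with each barrier counted from the separated molecules. Making the bicycle from the two molecules comes with a reaction energy of 10.9 kcal/mol in free energy (low modes after Grimme, 1 atm) between the separate, relaxed molecules of the two sides at ωB97M-V/def2-TZVP//B3LYP-D3(BJ)/def2-SVP in the gas phase. The calculation finds a barrier of 32.4 kcal/mol in free energy (low modes after Grimme, 1 atm) above the separated molecules at ωB97M-V/def2-TZVP//B3LYP-D3(BJ)/def2-SVP in the gas phase. Regarding that figure, the blind forecast of 22.0 kcal/mol for the barrier in free energy (low modes after Grimme, 1 atm) above the separated molecules at ωB97M-V/def2-TZVP//B3LYP-D3(BJ)/def2-SVP in the gas phase lies 10.4 kcal/mol under the calculated value.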